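`Clc1ccccc1[N:9]=[N+:4]=[N-:1].NC(=O)[CH:2]=[CH2:6]`

Bonds to make: N9-C2 forms and N1-C6 forms. Nothing on the list breaks outright. The azide is `Clc1ccccc1[N:9]=[N+:4]=[N-:1]`, the alkene is `NC(=O)[CH:2]=[CH2:6]`, and the product is `NC(=O)[C@@H:2]1[N:9](c2ccccc2Cl)[N:4]=[N:1][CH2:6]1`.

Reading the labels. N9 is the azide nitrogen attached to the chlorophenyl ring, N4 is the middle nitrogen with the formal positive charge, N1 is the terminal nitrogen with the formal negative charge. On the alkene, C2 is the carbon that bears the carboxamide group and C6 is the methylene end. The aryl-bearing nitrogen therefore ends up next to the amide-bearing carbon, and the terminal nitrogen ends up on the methylene carbon. As drawn, C2-C6 drops to a single bond and N9-N4 drops to a single bond. The formal charges on N4 and N1 are gone in the product. C2 becomes a stereocentre.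

At the saddle point the reacting atoms form a ring of five atoms, namely N9, N4, N1, C6 and C2, and the amide carbonyl group is s-cis to the reacting C2-C6 double bond. The saddle point and the minima on both sides were optimised at B3LYP-D3(BJ)/def2-SVP in the gas phase. Every other level below is a single point on those structures.

Questions for these notes: how high is the barrier at the level that gave the structures, and what does each of the other three levels give for the same saddle point? What does each give for the reaction energy?

Convention before any energy: what follows is electronic energy at B3LYP-D3(BJ)/def2-SVP in the gas phase wherever nothing else is named, with each barrier counted from the separated molecules.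

The geometry's own level comes out with a barrier of 6.4 kcal/mol in electronic energy above the separated molecules at B3LYP-D3(BJ)/def2-SVP in the gas phase. Ring closure comes with a -28.5 kcal/mol reaction energy in electronic energy between the separate, relaxed molecules of the two sides at B3LYP-D3(BJ)/def2-SVP in the gas phase.

Next, the level whose name differs only by the missing correction term. Here the calculation gives a barrier of 16.5 kcal/mol in electronic energy above the separated molecules at B3LYP/def2-SVP//B3LYP-D3(BJ)/def2-SVP in the gas phase. As a shift, going from B3LYP-D3(BJ)/def2-SVP to B3LYP/def2-SVP//B3LYP-D3(BJ)/def2-SVP, in electronic energy in the gas phase, raises the barrier, counted from the separated molecules, by 10.0 kcal/mol. The product side is a -19.2 kcal/mol reaction energy in electronic energy between the separate, relaxed molecules of the two sides at B3LYP/def2-SVP//B3LYP-D3(BJ)/def2-SVP in the gas phase.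

Next, another hybrid in the same basis set. On the same geometries this comes to a barrier of 6.6 kcal/mol in electronic energy above the separated molecules at PBE0-D3(BJ)/def2-SVP//B3LYP-D3(BJ)/def2-SVP in the gas phase. Against the geometry's own level, going from B3LYP-D3(BJ)/def2-SVP to PBE0-D3(BJ)/def2-SVP//B3LYP-D3(BJ)/def2-SVP, in electronic energy in the gas phase, moves the barrier, counted from the separated molecules, by 0.2 kcal/mol, which counts as about the same. For the whole step I note a -35.7 kcal/mol reaction energy in electronic energy between the separate, relaxed molecules of the two sides at PBE0-D3(BJ)/def2-SVP//B3LYP-D3(BJ)/def2-SVP in the gas phase.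

Finally the level with the triple-zeta basis set. The saddle point sits at a barrier of 14.1 kcal/mol in electronic energy above the separated molecules at ωB97M-V/def2-TZVP//B3LYP-D3(BJ)/def2-SVP in the gas phase. The reaction energy entry is a -29.9 kcal/mol reaction energy in electronic energy between the separate, relaxed molecules of the two sides at ωB97M-V/def2-TZVP//B3LYP-D3(BJ)/def2-SVP in the gas phase. For the barrier shift, going from B3LYP-D3(BJ)/def2-SVP to ωB97M-V/def2-TZVP//B3LYP-D3(BJ)/def2-SVP, in electronic energy in the gas phase, raises the barrier, counted from the separated molecules, by 7.6 kcal/mol.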